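I start with what is drawn: `Cl[C:1]([CH:3]=[C:5]=[O:6])=[O:4].[CH2:8]=[O:7]>>Cl[C:1]1=[CH:3][C:5](=[O:6])[O:7][CH2:8][O:4]1`. In `Cl[C:1]([CH:3]=[C:5]=[O:6])=[O:4]` I see C1 carrying the chlorine and a double bond to O4. C1 is joined to C3, and C3 to C5, the ketene carbon, which carries O6. The partner brings O7 and C8, joined by a double bond. C8 carries two hydrogens in the hydrogen member. In the trifluoromethyl member, `FC(F)(F)[CH:8]=[O:7]`, the trifluoromethyl group takes the place of one of them. That is the one change. It sits directly on C8, where a new bond forms. Two bonds form: O4-C8 and C5-O7. Drawn out, the product `O=C1C=C(Cl)OCO1` has a six-membered ring.

What should the change do? The forecaster reasoned that C5 would take O7 easily whatever the partner. It reasoned that the outcome would depend on how electrophilic C8 was. The forecaster expected the trifluoromethyl group to make C8 much more electrophilic and O4 attack on it far easier. The same pull should weaken O7 as a nucleophile. The forecaster judged that loss to be small beside the gain at C8. The forecaster concluded that the trifluoromethyl member would have the lower barrier, by a clear gap.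

Barriers are counted from the separated molecules; unless something else is named they are given in electronic energy, in the gas phase, at ωB97M-V/def2-TZVP//B3LYP-D3(BJ)/def2-SVP. The blind forecast that the trifluoromethyl member would have the lower barrier does not hold: the barrier in electronic energy above the separated molecules at ωB97M-V/def2-TZVP//B3LYP-D3(BJ)/def2-SVP in the gas phase for the hydrogen member, 5.1 kcal/mol, is lower than that for the trifluoromethyl member, 6.4 kcal/mol. As for the size of the gap, the blind forecast of 3.0 kcal/mol for the gap by which the trifluoromethyl member would lie below the other, both barriers taken in electronic energy above the separated molecules at ωB97M-V/def2-TZVP//B3LYP-D3(BJ)/def2-SVP in the gas phase, came out 4.3 kcal/mol too large. Written from one member to the other, the barrier in electronic energy above the separated molecules at ωB97M-V/def2-TZVP//B3LYP-D3(BJ)/def2-SVP in the gas phase of the trifluoromethyl member lies 1.3 kcal/mol above that of the hydrogen member.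

Next I look at the two transition states, bond by bond. By bond order is meant the Wiberg bond order in the IAO basis, at B3LYP-D3(BJ)/def2-SVP. The transition state is early in both members.

The group stands on C8. I take O4-C8 now. The share of its change in bond order that O4-C8 has made at the transition state of the trifluoromethyl member, 32%, is larger than that at the transition state of the hydrogen member, 20%. Then the other new bond, C5-O7, which reaches O7 of the partner. The share of its change in bond order that C5-O7 has made at the transition state of the hydrogen member, 30%, and that at the transition state of the trifluoromethyl member, 31%, are about the same. I put the two bonds on one scale. The mean share of their change in bond order that the two forming bonds have made at the transition state of the trifluoromethyl member, 31%, is larger than that at the transition state of the hydrogen member, 25%. Within the trifluoromethyl member I compare the two bonds directly. At the transition state of the trifluoromethyl member, O4-C8 and C5-O7 are about equally far along.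

How evenly do the bonds change across the pair? The synchronicity at the transition state of the trifluoromethyl member, 0.98, is larger than that at the transition state of the hydrogen member, 0.79. Where does the step end? The reaction energy in electronic energy between the separate, relaxed molecules of the two sides at ωB97M-V/def2-TZVP//B3LYP-D3(BJ)/def2-SVP in the gas phase for the hydrogen member, -25.1 kcal/mol, is lower than that for the trifluoromethyl member, -22.9 kcal/mol.

I take one more look at the barriers, now with the level used for the geometries. The barrier in electronic energy above the separated molecules at B3LYP-D3(BJ)/def2-SVP in the gas phase for the hydrogen member, 0.4 kcal/mol, and that for the trifluoromethyl member, 0.7 kcal/mol, are about the same.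

Does the share of its change that O4-C8 has made go along with the barrier here? In this pair the lower barrier in electronic energy above the separated molecules at ωB97M-V/def2-TZVP//B3LYP-D3(BJ)/def2-SVP in the gas phase goes with the smaller share of its change in bond order that O4-C8 has made at the transition state.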